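On seeing `c1c(OC)c[n:5]cc1SCC(O[C@@H]1C[C@@](C=C)([C@H]([C@H](C)[C@@]23CC[C@H]([C@@]1([C@@H]2C(CC3)=O)C)C)O)C)=O.C[CH2:6][Br:4]>>[n+:5]1([CH2:6]C)cc(SCC(O[C@H]2[C@]3(C)[C@@H](CC[C@@]4([C@H]3C(CC4)=O)[C@H]([C@H](O)[C@](C)(C=C)C2)C)C)=O)cc(OC)c1.[Br-:4]`, the forecaster thought of two neutral molecules becoming an ion pair. In kind, the step is a halide displacement at carbon by the ring nitrogen of a pyridine-type ring. I read the drawing for myself. The larger reactant is the substrate and the smaller one is the bromoethane. N5 sits in a six-membered ring. C6 carries Br4 and a methyl group. Two bonds change: N5-C6 forms and C6-Br4 breaks. In the products N5 bears a formal positive charge and Br4 stands alone as bromide.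

Now the forecaster's reasoning, one step at a time. The forecaster pictured N5 using its lone pair on C6 from behind. It reasoned that charge separation would make the climb costly. It judged the ring nitrogen to be only moderately nucleophilic. It reasoned that the methoxy group and the sulfur would both withdraw slightly from N5. It expected the methyl group on C6 to add some height. It argued that attraction between the partners should take some height away. It reasoned that charge separation would pay off only once bromide had largely gone. It expected C6-Br4 to be strongly stretched. It expected N5-C6 to be fairly short and clearly longer than the final bond.

That is my list of things to check. I turn to the calculation.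

A neural network potential named OrbMol v2 yielded the structures and energies. Barriers count from the separated molecules, as gas-phase electronic energy, unless said otherwise.

I take the height first. The calculation gives a barrier of 29.2 kcal/mol. The blind forecast of 25.0 kcal/mol for the barrier ended up 4.2 kcal/mol too low. The path started from one initial conformer.

Now the geometry and the electrons. Charges and Wiberg bond orders are from GFN2-xTB. I begin with the angle at C6. I read an angle N5-C6-Br4 of 164° at the saddle point. Next come the two changing bonds. I find an N5-C6 bond order of 0.35 at the saddle point and a C6-Br4 bond order of 0.52. I check the charge on each partner. The substrate has given up charge at the saddle point, and the bromoethane has taken up charge at the transition state.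

Now the lengths, one bond at a time. I take the bromine side and read a C6-Br4 distance of 1.96 Å in the path's first minimum, then a C6-Br4 distance of 2.56 Å in the transition state. The forecast of 2.55 Å for C6-Br4 turned out 0.01 Å too short.

One bond remains, the one to the ring nitrogen. I read an N5-C6 distance of 1.49 Å in the path's last minimum, then an N5-C6 distance of 1.96 Å at the saddle point. The forecast of 2.00 Å for N5-C6 ended up 0.04 Å too long. The potential approximates ωB97M-V/def2-TZVPD.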